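`COc1ccc([CH2:8][C:2]Cl)cc1`

What does it cost one hydrogen, H8, to cross from C8 to C2, and what does the molecule get in return?

Look at the step as drawn: `COc1ccc([CH2:8][C:2]Cl)cc1>>COc1ccc(/[CH:8]=[CH:2]/Cl)cc1`. As drawn, from left to right, this step is a 1,2-shift of hydrogen in a singlet carbene.

Read the left side atom by atom. C2 carries two bonds, one to chlorine and one to C8. C8 carries four: to C2, to the benzene ring, to H8 and to a second hydrogen. The ring bears a methoxy group opposite the point where C8 is attached. Now the right side. C2 holds the former H8 and keeps its chlorine, while C8 keeps the ring and its second hydrogen. Which bonds have to change, then? H8-C2 forms and H8-C8 breaks. C8-C2 rises to a double bond. Chlorine and ring stay on their carbons, so the drawing shows H8 passing across one carbon-carbon link.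

Two questions are open. Where does H8 stand between its two carbons at the saddle point? And does the path pause anywhere on the way across?

Take the reference lengths. The bond that breaks begins with H8-C8 measuring 1.12 Å at the reactant end of the path, and the bond that forms ends with H8-C2 measuring 1.09 Å at the product end of the path. The saddle point itself has H8-C2 at 1.36 Å and H8-C8 at 1.28 Å at the transition state.

A word on terms: the bond orders are of Wiberg's kind, in the IAO basis and the charges are IAO charges, at B3LYP-D3(BJ)/def2-SVP. How far have the bonds come? The same structure has an H8-C2 bond order of 0.41 at the transition state, an H8-C8 bond order of 0.49 and a C8-C2 bond order of 1.38. The two forming and breaking bonds have made 41% of their change in bond order on average, and the transition state is central.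

What motion carries H8 across? The saddle point has a single imaginary frequency of 935i cm-1, and H8-C2 makes up 60% of the stretching of the two forming and breaking bonds in the imaginary mode. And the pause? The path runs in one stage.

What happens to the charge on the two carbons as H8 crosses? C2 holds a charge of -0.14 e on C2 at the reactant end of the path, and then a charge of -0.29 e on C2 at the transition state. C8 holds a charge of -0.26 e on C8 at the reactant end of the path, and then a charge of -0.13 e on C8 at the transition state.

Now the price of the crossing. What follows is electronic energy at ωB97M-V/def2-TZVP on geometries from B3LYP-D3(BJ)/def2-SVP in the gas phase wherever nothing else is named, with each barrier counted from the minimum at the reactant end of the path. For this hydrogen the calculation gives a barrier in electronic energy above the minimum at the reactant end of the path at ωB97M-V/def2-TZVP//B3LYP-D3(BJ)/def2-SVP in the gas phase that comes to 6.8 kcal/mol. And the return? The step closes with a reaction energy of -60.1 kcal/mol in electronic energy between the minima at the two ends of the path at ωB97M-V/def2-TZVP//B3LYP-D3(BJ)/def2-SVP in the gas phase.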